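Which bonds change, and between which atoms, in `Fc1ccccc1CC[S@H+:8][SiH2-:4]>>Fc1ccccc1CC[S:8][SiH3:4]`? Si4-H8 has to be made and S8-H8 has to be broken. The step drawn here, read from left to right, is a shift of a hydrogen from sulfur to silicon in the Lewis adduct of a silylene with a single thiol molecule, the second half of the insertion into the S-H bond, computed in the gas phase. H8 leaves S8 and passes to Si4. In the reactant, S8 carries a formal positive charge and has three bonded partners: H8, Si4 and a methylene carbon of the side chain. S8 is drawn as a stereocentre with a defined configuration. Si4 carries a formal negative charge, and two hydrogens sit on it beside its bond to S8. In the product both formal charges are gone: S8 is a neutral divalent sulfur between that methylene carbon and Si4, and Si4 is a silyl silicon bearing three hydrogens, the former H8 among them. The product is a thioether with a silyl group on sulfur. The side chain on S8 is two methylene carbons long and ends at a benzene ring, and fluorine stands on the ring carbon next to the one bearing the chain. Every structure stays as optimised in the gas phase; a solvent model changes the energy alone; the barriers told here are electronic energies, all at B3LYP-D3(BJ)/def2-SVP; each barrier stands above the reactant at its lowest located minimum. The barrier of this step is 18.9 kcal/mol in the gas phase, 22.1 kcal/mol in a conductor-like polarizable continuum model of acetonitrile; that makes a shift of +3.2 kcal/mol. In the class as counted, 141 steps, the shifts centre on a median of +3.7 kcal/mol, with eight of ten inside +2.8 kcal/mol to +4.6 kcal/mol; this step is one of the counted; it lies within that span. For a further step that belongs to this class, the barrier in the conductor-like model of acetonitrile is estimated as the one in the gas phase plus 3.7 kcal/mol, plus or minus 0.9 kcal/mol, the farthest that the span runs from its median; the margin speaks of the shift alone and leaves open whether the continuum model is right. On the present step 18.9 kcal/mol plus 3.7 kcal/mol comes out at 22.6 kcal/mol; computed in the conductor-like model of acetonitrile, the barrier is 22.1 kcal/mol, a distance of 0.5 kcal/mol, inside the margin; the barrier in the gas phase, left as it is, lies 3.2 kcal/mol from the value computed in the conductor-like model of acetonitrile.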